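The phenyl member is drawn as `C[C:7](c1ccccc1)=[N+:4]=[N-:6].[CH2:3]=[CH2:2]>>C[C@:7]1(c2ccccc2)[N:4]=[N:6][CH2:2][CH2:3]1` and the acetyl member as `CC(=O)[C:7](C)=[N+:4]=[N-:6].[CH2:3]=[CH2:2]>>CC(=O)[C@@:7]1(C)[N:4]=[N:6][CH2:2][CH2:3]1`.

Taken from left to right as drawn, the one reaction is a 1,3-dipolar cycloaddition of a diazo compound to an alkene and so is the other.

Both reactions share the same alkene and the same reacting atoms. On each left-hand side stand two separate molecules: the alkene, with its carbons C2 and C3, and a diazo compound with the chain C7, N4, N6, which carries a positive formal charge on N4 and a negative one on the terminal N6. On each right-hand side stands one molecule, a five-membered ring of C7, N4, N6, C2 and C3, and it carries no formal charge. The right-hand side has two bonds that the left-hand side has not: C7-C3 and N6-C2. The double bonds C7-N4 and C3-C2 are gone: each drops to a single bond. The one group that changes stands on C7: a phenyl group in the phenyl member, an acetyl group in the acetyl member. In both members it is bonded directly to C7 on each side of the arrow, to the diazo carbon on the left and to a ring carbon on the right, and C7 is an atom whose bonds change. The phenyl group is bonded to C7 through one of its ring carbons, the acetyl group through its carbonyl carbon.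

Lower means further towards the negative; at 1.0 kcal/mol or less apart, two reaction energies are too close to call; the four numbers rest on the structures optimised in the gas phase; the level B3LYP-D3(BJ)/def2-SVP and electronic energy are common to the four reaction energies; one definition serves both members: right-hand side less left-hand side, taken between the separate, relaxed molecules of the two sides. In the gas phase, -31.1 kcal/mol is computed as the reaction energy of the phenyl member, -27.4 kcal/mol as that of the acetyl member; the two differ by 3.7 kcal/mol, with the phenyl member the lower. Taken in a conductor-like polarizable continuum model of toluene, the reaction energy is -31.9 kcal/mol in the phenyl member's case and -27.8 kcal/mol in the acetyl member's; the two differ by 4.1 kcal/mol, with the phenyl member the lower. The difference, the acetyl member's reaction energy less the phenyl member's, is what a formal exchange would cost or give: the acetyl member's reaction forwards together with the phenyl member's backwards. The phenyl member's reaction energy shifts by -0.8 kcal/mol between the gas phase and the conductor-like model of toluene; the acetyl member's shifts by -0.4 kcal/mol; the difference reads +3.7 kcal/mol in the gas phase and +4.1 kcal/mol in the conductor-like model of toluene and so changes by 0.4 kcal/mol. Within the class (132 counted pairs from 150 reactions), the median sizes are 0.9 kcal/mol for the shift of a reaction energy and 0.3 kcal/mol for the change of a difference; in eight pairs out of ten the change stays at 0.7 kcal/mol or less; of 92 pairs with a lower member in the gas phase, that member is still the lower in the conductor-like model of toluene in 88, the other one in none, and the call is too close in 4; that count includes this pair. If the pair is a new one of this class, take the difference as it stands in the gas phase and use that value in the conductor-like model of toluene: eight pairs out of ten stay within 0.7 kcal/mol; of the 92 ranked pairs the ranking survives in 88; single reaction energies are shifted at least twice as much, 0.9 kcal/mol against 0.3 kcal/mol in the median; the accuracy of the continuum model is not what these counts test. Carried over unchanged, this pair's difference would be off by 0.4 kcal/mol, within the 0.7 kcal/mol allowed; and the phenyl member keeps the lower reaction energy from the gas phase to the conductor-like model of toluene.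

How often such an estimate holds was counted on some computed cases of the class; for further cases it may hold less often.

B3LYP-D3(BJ)/def2-SVP puts the gas-phase reaction energies too high: on the same geometries ωB97M-V/def2-TZVP gives -38.3 kcal/mol for the phenyl member and -34.0 kcal/mol for the acetyl member.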